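`CO/[CH:6]=[CH:5]\[CH:8]=[CH2:1].N#C[C:4]#[CH:7]>>CO[C@@H:6]1[CH:5]=[CH:8][CH2:1][CH:7]=[C:4]1C#N`

`Cl/[CH:6]=[CH:5]\[CH:8]=[CH2:1].N#C[C:4]#[CH:7]>>N#C[C:4]1=[CH:7][CH2:1][CH:8]=[CH:5][C@@H:6]1Cl`

As drawn, from left to right, either reaction is a Diels-Alder reaction with an alkyne as the dienophile.

In the methoxy member and the chloro member alike, the dienophile is the same alkyne, in which C7 carries a hydrogen and C4 carries the cyano group, and the diene has the same four-carbon chain, C6, C5, C8 and C1, with C1 as its unsubstituted methylene end. The new bonds are also common to both: C1-C7 forms between the methylene end and the hydrogen-bearing alkyne carbon, and C6-C4 forms between the substituted diene end and the cyano-bearing carbon. No bond breaks as drawn. Within the diene, C1-C8 and C5-C6 each drop to a single bond, and C8-C5 rises to a double bond; C7-C4, a triple bond in the alkyne, is drawn as a double bond in the product. The one group that is changed stands on C6: the methoxy member carries a methoxy group there, the chloro member a chlorine atom. It sits directly on an atom that gains a bond. Each product is a six-membered ring of C6, C5, C8, C1, C7 and C4, in which C6 is a saturated carbon bearing the varied group and a hydrogen, and C4, its neighbour, bears the cyano group.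

The numbers compared are barriers at B3LYP-D3(BJ)/def2-SVP in the gas phase; no structure is optimised anew for the other kind of energy: geometries and harmonic frequencies are those of B3LYP-D3(BJ)/def2-SVP; a gap is called only where it is larger than 1.0 kcal/mol; a barrier means, for both members, the height above the separated molecules; a free energy here means 298.15 K and an ideal gas at 1 atm for every molecule; two freely moving molecules have become one body at the saddle point, which trades translation and rotation for vibration, and the free energy counts this trade where the electronic energy does not.

In electronic energy one finds a barrier of 11.8 kcal/mol for the methoxy member and of 18.7 kcal/mol for the chloro member; the gap is 6.9 kcal/mol, and the lower barrier is the methoxy member's.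

The barriers in free energy are 25.0 kcal/mol for the methoxy member and 31.0 kcal/mol for the chloro member, a gap of 6.0 kcal/mol with the methoxy member as the lower.

From electronic energy to free energy the methoxy member's barrier moves by +13.2 kcal/mol and the chloro member's by +12.3 kcal/mol; the gap between the two, counted as the chloro member's barrier less the methoxy member's, changes from +6.9 kcal/mol to +6.0 kcal/mol, by 0.9 kcal/mol.

Taking the counted pairs of the class together, 67 pairs of 89 reactions, a single barrier moves by a median of 12.2 kcal/mol, the gap of a pair by a median of 0.3 kcal/mol, signs left aside; eight of ten gaps keep within 0.7 kcal/mol; where the gap is called in electronic energy, in 44 pairs, the order holds in free energy in 41, turns in none and is too close to call in 3; this pair is one of those counted.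

Turning to a further pair of the class, the gap in free energy is usually found within 0.7 kcal/mol of the gap in electronic energy; against a gap's 0.3 kcal/mol, a barrier's own median move is 12.2 kcal/mol: twice as much or more; none of these numbers says how accurate the harmonic treatment is.

Worked on this pair: a move of 0.9 kcal/mol, beyond the 0.7 kcal/mol that eight of ten keep; and the order stands: the lower barrier is the methoxy member's in electronic energy and in free energy.

How often such an estimate holds was counted on some computed cases of the class; for further cases it may hold less often.

With the geometries unchanged, a better level, ωB97M-V/def2-TZVP, gives electronic barriers of 19.5 kcal/mol for the methoxy member and 26.0 kcal/mol for the chloro member.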